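Notes to self on the pyrrolidine-forming cycloaddition. What the forecaster could see: the two drawn reactants, the drawn product, the list of bonds that change, and the exo shape of the transition state. What stayed hidden from it: every length, every bond order, every energy from the calculation.

The reaction as drawn is `C/[N+:4]([CH2-:5])=[CH:6]\C#N.N#CC[CH:1]=[CH2:9]>>C[N:4]1[CH2:5][CH2:9][C@H:1](CC#N)[C@H:6]1C#N`. To fix the names, partner A is `[CH2-:5]/[N+:4](C)=[CH:6]/C#N`, which bears N4, C5 and C6, and partner B is `[CH2:9]=[CH:1]CC#N`, which bears C1 and C9. In partner A the positively charged N4 sits between the methylene carbon C5, which is drawn with the negative charge, and C6, which carries a cyano group. In partner B the terminal carbon C9 is double-bonded to C1, and C1 carries a cyanomethyl group. Two new bonds are needed, C6-C1 forms and C5-C9 forms, and a five-membered ring with one nitrogen results.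

Now the reasoning from structure alone. The forecaster reasoned that the cyano group on C6 would make that end of the ylide a poorer nucleophile than the bare methylene end C5. It thought that C9 would be the easier alkene carbon to reach. The C5-C9 contact was therefore expected to be the tighter one at the saddle point, and C6-C1 was expected to stay longer. The forecaster judged that the gap between the two lengths should stay moderate in the exo arrangement. On the barrier, the forecaster argued that the cyano group of the alkene would do little across its methylene spacer, so that the alkene should count as unactivated. That should push the barrier up relative to a conjugated alkene, while the reactivity of the ylide was expected to keep it in check. The forecaster inferred that a strongly bound product and an ylide already shaped for ring closure should put the saddle point on the early side.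

On to the geometry. The optimised saddle point has a single imaginary frequency of 320i cm-1, and it shows C6-C1 measuring 2.50 Å at the transition state. The forecast of 2.55 Å for C6-C1 was 0.05 Å too long, which counts as a hit. The other contact comes out as C5-C9 measuring 2.33 Å. For this bond, the forecast of 2.20 Å for C5-C9 was 0.13 Å too short, which counts as a hit. For scale, the ring once closed has C6-C1 measuring 1.57 Å at the product end of the path and C5-C9 measuring 1.55 Å.

How far along is the bonding? A convention before that: by bond order is meant the Wiberg bond order in the IAO basis, by charge the IAO charge, at B3LYP-D3(BJ)/def2-SVP. In these terms C6-C1 has made 25% of its change in bond order at the transition state, and C5-C9 has made 31% of its change in bond order. The alkene bond is found with a C1-C9 bond order of 1.64, and the ylide side with a C5-N4 bond order of 1.38. The two forming bonds have made 28% of their change in bond order on average. On the position of the saddle point, the blind forecast that the transition state would be early holds: the saddle point is early.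

Energies next, with the bookkeeping stated once: energies are given in electronic energy at ωB97M-V/def2-TZVP//B3LYP-D3(BJ)/def2-SVP in the gas phase, unless something else is named, and a barrier is counted from the separated molecules. The ring closure comes with a reaction energy of -65.9 kcal/mol in electronic energy between the separate, relaxed molecules of the two sides at ωB97M-V/def2-TZVP//B3LYP-D3(BJ)/def2-SVP in the gas phase. Splitting the saddle-point energy into its parts, the 7.9 kcal/mol of electronic energy to distort partner A, the 5.9 kcal/mol of electronic energy to distort partner B and the electronic interaction energy of -17.8 kcal/mol between them add up to the barrier of -4.0 kcal/mol in electronic energy above the separated molecules at B3LYP-D3(BJ)/def2-SVP in the gas phase. A continuum solvent matters as well: going from the gas phase to the SMD (solvation model based on density) continuum model of acetonitrile at B3LYP-D3(BJ)/def2-SVP, in electronic energy, raises the barrier, counted from the separated molecules, by 3.6 kcal/mol. The number to keep is a barrier in electronic energy above the separated molecules at ωB97M-V/def2-TZVP//B3LYP-D3(BJ)/def2-SVP in the gas phase that comes to -0.8 kcal/mol. The blind forecast of 14.0 kcal/mol for the barrier in electronic energy above the separated molecules at ωB97M-V/def2-TZVP//B3LYP-D3(BJ)/def2-SVP in the gas phase was 14.8 kcal/mol too high.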